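In `CCOC(=O)[C:8]1=[C:1](C)[CH2:4][O:2][C:6](=O)[CH2:9]1>>CCOC(=O)[C:8]([C:1](C)=[CH2:4])=[CH2:9].O=[C:6]=[O:2]`, the bonds that have to break are C9-C6 and C4-O2. As drawn, from left to right, this step is a retro-hetero-Diels-Alder loss of carbon dioxide from a 3,6-dihydro-2-pyranone to a diene. The reactant `CCOC(=O)[C:8]1=[C:1](C)[CH2:4][O:2][C:6](=O)[CH2:9]1` is a six-membered ring running C8, C1, C4, O2, C6, C9 and back to C8, with a double bond between C8 and C1. C8 carries the ethyl ester group and C1 a methyl group. C4 and C9 are methylene carbons, C4 joined to the ring oxygen O2 and C9 to the carbonyl carbon C6, which bears the exocyclic oxygen. The bonds to be made join no atoms that are unbonded in the reactant: each is a second bond between neighbours. C9-C8 rises to a double bond, C1-C4 rises to a double bond, and C8-C1 drops to a single bond. The four carbons C9, C8, C1 and C4 make up the diene `[CH2:4]=[C:1](C)[C:8](=[CH2:9])C(=O)OCC`, with C4 and C9 as its methylene ends. O2-C6 rises to a double bond, and O2, C6 and the carbonyl oxygen leave as carbon dioxide, `O=C=O`. The structures are the gas-phase ones throughout, and a solvent model is laid on them in single-point calculations; all barriers rest on electronic energies from B3LYP-D3(BJ)/def2-SVP; barriers are heights above the reactant at its lowest located minimum. The barrier of this step is 44.7 kcal/mol in the gas phase, 43.2 kcal/mol in a conductor-like polarizable continuum model of acetonitrile: a change of -1.5 kcal/mol. Among the steps counted for the class, 493 in all, a median shift of -2.4 kcal/mol is found, and a span of -4.2 kcal/mol to -0.8 kcal/mol for eight of ten; this step is one of the counted; it lies within that span. Should a further step of the class come up, its barrier in the gas phase less 2.4 kcal/mol stands for the one in the conductor-like model of acetonitrile, the margin being 1.8 kcal/mol, the farthest that the span runs from its median; the margin is on the shift alone, not on how true the continuum model is; at 1.8 kcal/mol the margin is over half of the median's 2.4 kcal/mol: the rule says which way the barrier shifts rather than how far. Taking this step as the case, 44.7 kcal/mol less 2.4 kcal/mol is 42.3 kcal/mol, while the conductor-like model of acetonitrile gives 43.2 kcal/mol; the gap, 0.9 kcal/mol, lies inside the margin; had nothing been taken off, 1.5 kcal/mol would lie between the two.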